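The drawing `C/[N+:4]([O-:5])=[CH:2]/c1ccccc1F.FC(F)(F)[C:8]#[CH:7]>>C[N:4]1[O:5][CH:7]=[C:8](C(F)(F)F)[C@H:2]1c1ccccc1F` puts one hydrogen and an ortho-fluorophenyl group on C2, with the fluorine on the ring carbon next to the one bonded to C2, and a methyl group on the neighbouring N4. The molecule that holds these atoms is a nitrone: C2 is double-bonded to N4, N4 bears the formal positive charge, and O5, single-bonded to N4, bears the formal negative charge. N4 stands between C2 and O5, so C2, N4 and O5 make up a chain of three atoms with a reacting atom at each end. The other molecule is a terminal alkyne: C7 and C8 share a triple bond, C7 carries one hydrogen, and C8 carries a trifluoromethyl group. The alkyne spans the ends of the chain. C2-C8 forms, joining the aryl-bearing carbon of the nitrone to the alkyne carbon with the trifluoromethyl group, and O5-C7 forms, joining the oxygen to the alkyne carbon with the hydrogen. In the same step, C2-N4 drops to a single bond and C8-C7 drops to a double bond. The product holds a new ring of five atoms, in which N4 and O5 carry no formal charge and C2, now joined to four different groups, is a stereocentre. Of this reaction's class 43 reactions are computed by us and summarised on a card (the numbers of one class's reactions, counted together); each is, as drawn, a 1,3-dipolar cycloaddition of a nitrone to an alkyne; all of them pair a nitrone with a terminal alkyne; of each the card counts the path that bonds the substituted carbon of the alkyne to the carbon end of the dipole. From member to member of the card the group on the nitrone's carbon and the group on the triple bond change; as drawn they differ in nothing else. All energies here are electronic, at ωB97M-V/def2-TZVP//B3LYP-D3(BJ)/def2-SVP in the gas phase, and a barrier is measured from the separated molecules. The card's median barrier is 9.8 kcal/mol, and eight of ten of its barriers lie between 7.8 kcal/mol and 16.5 kcal/mol. Estimating each member by the median of all the others gives a mean absolute error of 2.6 kcal/mol, and 53% of the members come out within two kcal/mol. Made without this reaction, the estimate is 9.9 kcal/mol. The barrier that the calculation finds for this reaction is 9.3 kcal/mol. This barrier lies inside the span in which eight of ten of the card's barriers lie. The estimate is 0.6 kcal/mol too high; this miss is smaller than the card's mean error, 2.6 kcal/mol. At the saddle point, C2-C8 measures 2.22 Å to 2.32 Å in eight of ten of the card's reactions, 2.25 Å by the card's estimate and 2.28 Å in the calculation; O5-C7 measures 1.95 Å to 2.09 Å in eight of ten of the card's reactions, 2.02 Å by the card's estimate and 1.99 Å in the calculation.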